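Look at the reaction as drawn, and start with the groups on and next to its reacting atoms: `C[C:1]1(C)[S:9][CH:2]=[CH:4][CH:7]=[C:6]1c1ccccc1>>C[C:1](C)=[C:6](c1ccccc1)/[CH:7]=[CH:4]\[CH:2]=[S:9]`. What sits at the saturated ring carbon and beside it? C1 carries two methyl groups, and its neighbour C6 carries a phenyl group. The step drawn here, read from left to right, is a six-electron ring opening of a 2H-thiopyran, in which the bond from sulfur to the saturated ring carbon breaks, to an open-chain thiocarbonyl compound with a cis middle double bond. What is the reactant, atom by atom? You have a ring of six atoms, one sulfur and five carbons. In it, S9 is bonded to C1 and to C2, C2 is double-bonded to C4, and C7 is double-bonded to C6, while C7-C4 and C1-C6 are single bonds. C2, C4 and C7 each bear one hydrogen, and C1 bears none. And the product? It is an open chain of carbons with a sulfur at one end, and that sulfur, S9, is bonded to C2 alone. Which bond is gone? S9-C1 breaks, and that is the one bond lost outright. What is new on the product side? No pair of atoms is newly joined, but the double bonds stand in new places. C1-C6 rises to a double bond, and so do C7-C4 and S9-C2. C6-C7 drops to a single bond, and so does C4-C2. The comparison is of electronic energies in the gas phase; the two levels differ in how the energy is computed, not in the structures: the geometries are those of B3LYP-D3(BJ)/def2-SVP; a reaction energy is the difference between the reactant and the product, each at its lowest located minimum. This step's reaction energy is 12.5 kcal/mol at B3LYP/def2-SVP and 15.5 kcal/mol at B3LYP-D3(BJ)/def2-SVP: a shift of +3.0 kcal/mol. Within the class, over 290 counted steps, the median shift is +2.7 kcal/mol and eight of ten fall between +1.4 kcal/mol and +4.0 kcal/mol; this step, one of those counted, lies inside that span. On a further step of the class, the reaction energy at B3LYP-D3(BJ)/def2-SVP is estimated as the one at B3LYP/def2-SVP plus 2.7 kcal/mol, allowing 1.3 kcal/mol, that span's farthest reach from its median; what the margin covers is the shift's spread among the counted steps, not the error of either level. Worked on this step, 12.5 kcal/mol plus 2.7 kcal/mol makes 15.2 kcal/mol; the calculation at B3LYP-D3(BJ)/def2-SVP has 15.5 kcal/mol, 0.3 kcal/mol away, inside the margin.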